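`CS(=O)(=O)[N:9]=[N+:8]=[N-:5].OC[C:7]#[CH:6]`

Start with five atoms, the ring in which the bonds change: N9, N8 and N5 of the azide, C6 and C7 of the alkyne. You have the whole reaction here, with those labels on the reacting atoms: `CS(=O)(=O)[N:9]=[N+:8]=[N-:5].OC[C:7]#[CH:6]>>CS(=O)(=O)[n:9]1[n:8][n:5][cH:6][c:7]1CO`. The step drawn here, read from left to right, is a 1,3-dipolar cycloaddition of an azide to an alkyne.

Read the structures with me, one side at a time. The azide has three nitrogens in a row, drawn with a double bond from N9 to N8 and another from N8 to N5. N9 carries the methanesulfonyl group, N8 in the middle has a formal positive charge, and N5 at the end has a formal negative charge. The alkyne has its triple bond between C6 and C7. C6 carries a hydrogen, and C7 carries the hydroxymethyl group.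

Now turn to the right-hand side. Two bonds form: N9-C7 and N5-C6. Each joins an end of the azide to a carbon of the alkyne, so a ring closes. Walk around it in the product and you pass N9, N8, N5, C6, C7 and come back to N9. N9-N8, N8-N5 and C7-C6 stay in place as bonds of that ring. The methanesulfonyl and hydroxymethyl groups are drawn the same on both sides. Keep these labels in front of you, because we use them all the way along the path.

Now to the calculation. Along the path the bonds change in one stage. Our energies use the setting, unless another is named: electronic energy, B3LYP-D3(BJ)/def2-SVP, the gas phase, with a barrier measured from the complex of the two partners. One convention for the bonds: bond orders are Wiberg bond orders in the IAO basis.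

Where does the transition state lie? The transition state is reached at 29% of the stretch of the path in which the bonds change. How high is it? The calculation gives a barrier of 17.4 kcal/mol in electronic energy above the complex of the two partners at B3LYP-D3(BJ)/def2-SVP in the gas phase. Beside it stands a barrier of 22.0 kcal/mol in electronic energy above the complex of the two partners at ωB97M-V/def2-TZVP//B3LYP-D3(BJ)/def2-SVP in the gas phase. And how far have the new bonds come there, by bond order? The two forming bonds have made 22% of their change in bond order at the transition state, on average: by that measure (under 40% early, over 60% late) it is early; where it lies on the way, in per cent of the stretch, is another measure.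

We go on along the path, and you keep your eye on N9 and C7, then on N5 and C6. Look at N9-C7 and N5-C6 here: the point at 51% of the stretch of the path in which the bonds change has an electronic energy at B3LYP-D3(BJ)/def2-SVP in the gas phase of 9.9 kcal/mol above the complex of the two partners, with 2.08 Å for N9-C7 (bond order 0.46), 1.81 Å for N5-C6 (0.69).

Stay with the same two bonds, the ones that close the ring between the azide nitrogens and the alkyne carbons. The point at 97% of that stretch has an energy of -45.4 kcal/mol, with 1.51 Å for N9-C7 (bond order 1.09), 1.39 Å for N5-C6 (1.26). From the point at 97% of that stretch the energy has 15.4 kcal/mol yet to fall to the minimum at the product end of the path. For the whole step you have a reaction energy of -60.8 kcal/mol in electronic energy between the minima at the two ends of the path at B3LYP-D3(BJ)/def2-SVP in the gas phase.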